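In `[CH2:7]=[N+:4]=[N-:9]` the carbon C7 carries two hydrogens and no other substituent, and it is double-bonded to the central nitrogen N4, which bears the formal positive charge. N4 is double-bonded in turn to the terminal nitrogen N9, which bears the formal negative charge and has no other neighbour. In `COC(=O)[C:2]#[N:3]` the cyano carbon C2 is triple-bonded to N3, which also has no other neighbour, and the remaining bond of C2 goes to the carbonyl carbon of a methyl ester group. Of the four atoms C7, N9, C2 and N3, C2 is the one that carries a carbon substituent. The step as drawn is `[CH2:7]=[N+:4]=[N-:9].COC(=O)[C:2]#[N:3]>>COC(=O)[C:2]1=[N:3][N:9]=[N:4][CH2:7]1`. The step drawn here, read from left to right, is a 1,3-dipolar cycloaddition of a diazo compound to a nitrile. The three-atom chain of C7, N4 and N9 has C7 and N9 at its ends, while C2 and N3 are direct neighbours in the cyano group. C7 is joined to C2, and N9 is joined to N3: two bonds form, C7-C2 and N9-N3. C7-N4 drops to a single bond. The triple bond C2-N3 drops to a double bond. The product `COC(=O)[C:2]1=[N:3][N:9]=[N:4][CH2:7]1` holds a new five-membered ring of two carbons and three nitrogens, and the formal charges on N4 and N9 are gone. In this ring C7 still bears its two hydrogens, C2 bears the ester group, and N3 now bears N9. The geometries come from B3LYP-D3(BJ)/def2-SVP; the barriers, electronic energies in the gas phase, count from the separated molecules. From B3LYP-D3(BJ)/def2-SVP to B3LYP-D3(BJ)/def2-TZVP this step's barrier goes from 11.3 kcal/mol to 14.2 kcal/mol: by +2.9 kcal/mol. Over 44 steps of the class, computed alike, that change has a median of +3.0 kcal/mol; its middle eight tenths run from +2.3 kcal/mol to +5.6 kcal/mol: this step lies inside that span. A next step of this class computed alike: its barrier at B3LYP-D3(BJ)/def2-SVP plus the class's median, give or take 2.6 kcal/mol, is what to expect at B3LYP-D3(BJ)/def2-TZVP: it held in eight of ten or more of these steps. This step's own sum, 14.3 kcal/mol, misses its barrier at B3LYP-D3(BJ)/def2-TZVP by 0.1 kcal/mol: within the allowance; without the median added the miss is 2.9 kcal/mol; this step is itself among the 44 steps counted.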